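`CC(=O)[N-:6]/[N+:2](C)=[N:8]/C.C=CC[CH:4]=[CH2:7]`

The bonds to make and to change, N8-C4, N6-C7, N8-N2 and C4-C7, all stand in this reaction as drawn: `CC(=O)[N-:6]/[N+:2](C)=[N:8]/C.C=CC[CH:4]=[CH2:7]>>C=CC[C@@H:4]1[N:8](C)[N:2](C)[N:6](C(C)=O)[CH2:7]1`. As drawn, from left to right, this step is a 1,3-dipolar cycloaddition of an azimine to an alkene.

The azimine, `CC(=O)[N-:6]/[N+:2](C)=[N:8]/C`, is a chain of three nitrogens. N2 stands in the middle, carries a methyl group and the formal plus charge, and is double-bonded to N8, which carries the second methyl group. At the other end of the chain is N6, with the formal minus charge and an acetyl group, whose carbonyl carbon is bonded directly to that nitrogen.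

The alkene, `C=CC[CH:4]=[CH2:7]`, is a five-carbon chain with a double bond at each end and one methylene group between them. One of those double bonds takes part, and C4 and C7 are its two carbons. C7 is the methylene end, with two hydrogens. C4 carries one hydrogen and the methylene group leading on to the second double bond, which stays untouched through the step.

The job is to join the two ends of the nitrogen chain to the two alkene carbons. N8, the methyl-bearing end, goes to C4, the substituted carbon, and N6, the acetyl-bearing end, goes to C7, the unsubstituted carbon. N8-C4 is a new bond, and N6-C7 is a new bond. N8-N2 drops to a single bond, and C4-C7 drops to a single bond.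

The product, `C=CC[C@H:4]1[CH2:7][N:6](C(C)=O)[N:2](C)[N:8]1C`, is a saturated five-membered ring of three nitrogens and two carbons, with the formal charges gone. In it, N8 and N2 each bear a methyl group, N6 bears the acetyl group, C7 bears two hydrogens, and C4 is a stereocentre bearing one hydrogen and an allyl group.

Geometries from B3LYP-D3(BJ)/def2-SVP; on them electronic energies in the gas phase, barriers from the separated molecules. The barrier of this step: 14.2 kcal/mol at B3LYP/def2-SVP; 2.3 kcal/mol at B3LYP-D3(BJ)/def2-SVP; the move, -11.9 kcal/mol. Among the 154 steps of its class computed alike the median move is -10.3 kcal/mol; between -11.6 kcal/mol and -8.5 kcal/mol lie eight of ten: this step lies under the lower end of that span. The barrier at B3LYP/def2-SVP with the class's median added came within 1.8 kcal/mol of the barrier at B3LYP-D3(BJ)/def2-SVP in eight of ten or more of these steps: allow for as much on a next step of the class. For this step too the sum came within the allowance: 3.9 kcal/mol, 1.6 kcal/mol from its barrier at B3LYP-D3(BJ)/def2-SVP.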